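Look at the groups first, class. In `C[N+:3](=[CH2:8])[N-:1]C(=O)C(F)(F)F`, N1 carries a trifluoroacetyl group and a formal negative charge, while its neighbour N3 carries a methyl group, a formal positive charge and the methylene carbon C8. In `Fc1cccc([C:2]#[CH:6])c1`, the alkyne carbon C2 bears a meta-fluorophenyl ring and C6 bears a hydrogen. What do you see happen? The reaction as drawn runs `C[N+:3](=[CH2:8])[N-:1]C(=O)C(F)(F)F.Fc1cccc([C:2]#[CH:6])c1>>C[N:3]1[CH2:8][CH:6]=[C:2](c2cccc(F)c2)[N:1]1C(=O)C(F)(F)F`. Two new bonds appear, C8-C6 and N1-C2. C8-N3 drops to a single bond, and C6-C2 drops to a double bond. The product holds a five-membered ring.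

The step drawn here, read from left to right, is a 1,3-dipolar cycloaddition of an azomethine imine to an alkyne.

How high should the barrier be from the structures alone? The forecaster reasoned that the trifluoroacetyl group would spread the charge of N1 into its carbonyl. That should stabilise the dipole and blunt N1 as a nucleophile. The forecaster judged the fluorophenyl ring too weak a perturbation to activate the alkyne. The barrier should therefore sit above that of a bare azomethine imine. And the reaction energy? The forecaster reasoned that two pi bonds would be traded for two sigma bonds. The separated charges should also be quenched in a neutral ring. The trifluoroacetyl group was expected to give up some of its conjugation, and that loss should temper the gain.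

Now to the calculation: here the level is ωB97M-V/def2-TZVP//B3LYP-D3(BJ)/def2-SVP in the gas phase, energies are told in electronic energy and a barrier is measured from the separated molecules, save where something else is named. How high is the climb? The calculation gives a 12.3 kcal/mol barrier in electronic energy above the separated molecules at ωB97M-V/def2-TZVP//B3LYP-D3(BJ)/def2-SVP in the gas phase. The blind forecast of 17.0 kcal/mol for the barrier in electronic energy above the separated molecules at ωB97M-V/def2-TZVP//B3LYP-D3(BJ)/def2-SVP in the gas phase lies 4.7 kcal/mol over the calculated value.

Now change the kind of energy. Zero-point energy is the vibrational energy that a molecule keeps even in its lowest state. With that term you read a 12.8 kcal/mol barrier in electronic energy with zero-point energy above the separated molecules at ωB97M-V/def2-TZVP//B3LYP-D3(BJ)/def2-SVP in the gas phase. One term further, you meet a 12.6 kcal/mol barrier in enthalpy above the separated molecules at ωB97M-V/def2-TZVP//B3LYP-D3(BJ)/def2-SVP in the gas phase. What comes next? The saddle point now stands at a 26.4 kcal/mol barrier in free energy (harmonic, 1 atm) above the separated molecules at ωB97M-V/def2-TZVP//B3LYP-D3(BJ)/def2-SVP in the gas phase. Change the handling of the low modes and you have a 27.3 kcal/mol barrier in free energy (low modes after Grimme, 1 atm) above the separated molecules at ωB97M-V/def2-TZVP//B3LYP-D3(BJ)/def2-SVP in the gas phase. Change the standard state alone and you have a 24.5 kcal/mol barrier in free energy (harmonic, 1 M) above the separated molecules at ωB97M-V/def2-TZVP//B3LYP-D3(BJ)/def2-SVP in the gas phase. Make both changes and you arrive at a 25.5 kcal/mol barrier in free energy (low modes after Grimme, 1 M) above the separated molecules at ωB97M-V/def2-TZVP//B3LYP-D3(BJ)/def2-SVP in the gas phase.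

What if you keep the geometries and change the level? With the saddle point and the minima on both sides kept as optimised at B3LYP-D3(BJ)/def2-SVP, the barrier in electronic energy above the separated molecules in the gas phase comes to 4.7 kcal/mol at B3LYP-D3(BJ)/def2-SVP, 4.6 kcal/mol at PBE0-D3(BJ)/def2-SVP, 10.9 kcal/mol at ωB97X-D/6-311+G(d,p), 12.9 kcal/mol at ωB97X-D/def2-TZVP and 12.3 kcal/mol at ωB97M-V/def2-TZVP. How does each compare with the level that made the geometries? First, going from B3LYP-D3(BJ)/def2-SVP to PBE0-D3(BJ)/def2-SVP//B3LYP-D3(BJ)/def2-SVP, in electronic energy in the gas phase, moves the barrier, counted from the separated molecules, by 0.1 kcal/mol: the two values count as about the same. Second, going from B3LYP-D3(BJ)/def2-SVP to ωB97X-D/6-311+G(d,p)//B3LYP-D3(BJ)/def2-SVP, in electronic energy in the gas phase, raises the barrier, counted from the separated molecules, by 6.2 kcal/mol. Third, going from B3LYP-D3(BJ)/def2-SVP to ωB97X-D/def2-TZVP//B3LYP-D3(BJ)/def2-SVP, in electronic energy in the gas phase, raises the barrier, counted from the separated molecules, by 8.2 kcal/mol.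

Where does the step lead? The path ends with a reaction energy of -51.9 kcal/mol in electronic energy between the minima at the two ends of the path at ωB97M-V/def2-TZVP//B3LYP-D3(BJ)/def2-SVP in the gas phase. The geometry's own level has a reaction energy of -51.3 kcal/mol in electronic energy between the minima at the two ends of the path at B3LYP-D3(BJ)/def2-SVP in the gas phase. You also find a reaction energy of -58.5 kcal/mol in electronic energy between the separate, relaxed molecules of the two sides at ωB97M-V/def2-TZVP//B3LYP-D3(BJ)/def2-SVP in the gas phase. The blind forecast of -50.0 kcal/mol for the reaction energy in electronic energy between the separate, relaxed molecules of the two sides at ωB97M-V/def2-TZVP//B3LYP-D3(BJ)/def2-SVP in the gas phase lies 8.5 kcal/mol over the calculated value.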